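`Cc1cc[cH:5][c:3]([NH:2][C:7]([CH2:1]n2c(=O)sc3cc(C(=O)c4ccccc4)ccc32)=[O:6])n1`

Start at the far end: a phenyl ring sits on a ketone carbon, and that ketone hangs off the benzene part of a fused benzothiazolone. Its ring nitrogen carries methylene C1, and C1-C7 leads to the amide carbon, which holds O6 as a carbonyl. C7-N2 comes next, and that is the moving part. N2 holds H2 and C3, and C3 sits in a pyridine ring, flanked by C5 and the ring nitrogen, with a methyl group beyond that nitrogen. The step is a turn around the bond from carbon to nitrogen in an N-aryl amide. C3 and H2 trade places: C3 is on the side of O6 in the starting form, H2 in the final form. A neural network potential named OrbMol v2 yielded the energies and geometries.

Before any number came in, the forecaster read the starting form as the extended secondary amide, with the pyridine ring lying in the amide plane, the hydrogen on C5 tucked against O6, and the ring nitrogen on the side of H2, away from O6. N2-H2 also seemed able to reach loosely toward the ring carbonyl of the fused system, which added a little stabilisation. The final form put the pyridine ring beside C1 and its large heterocycle, losing both contacts and forcing some twist of the ring, and a weak contact from the methylene hydrogens to the ring nitrogen did not seem enough to pay that back, so the forecaster placed it clearly uphill. The barrier was pictured as the cost of breaking the donation from N2 into the carbonyl. The electron-poor pyridine competed for the electrons on N2 and was taken to trim the climb a little, while the electron-withdrawing methylene substituent and the well-stabilised start pushed it up. At the saddle point, C7-N2 was pictured losing its double-bond character and stretching.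

Gas-phase electronic energy is meant, measured from the starting minimum. The computation gives a climb of 13.0 kcal/mol to the saddle point. The path was followed from a single starting conformer. The guess for the barrier, 18.0 kcal/mol, lay 5.0 kcal/mol too high. Counted from the start, the final form is 3.0 kcal/mol higher. For end minus start the forecast stood at 6.0 kcal/mol, 3.0 kcal/mol too high. The profile closes with a return barrier of 10.0 kcal/mol. Only one of the two ways over the top was followed.

Now the geometry, point by point. C7-N2 moves from 1.36 Å through 1.44 Å at the top of the barrier to 1.38 Å. The guess of 1.44 Å for the axis at the saddle point met the computed value. The torsion angle O6-C7-N2-H2 is about 180° in the starting form, 88° at the top of the barrier and about 10° in the final form. The dihedral angle O6-C7-N2-C3 is about 0° in the starting form, -51° at the top of the barrier and about -160° in the final form. C3-N2 turns as well on the way. In the starting form the departure from flat about C3-N2 is about 5°, at the top of the barrier about 35°, in the final form about 15°. The total of the bond angles around N2 reads about 345° at the top of the barrier, against 360° in the starting form and 359° in the final form. C7-O6 is 1.21 Å in the starting form, 1.19 Å at the top of the barrier and 1.21 Å in the final form. C7-C1 comes to 1.51 Å at the top of the barrier, against 1.53 Å in the starting form and 1.52 Å in the final form. The potential stands in for ωB97M-V in def2-TZVPD.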